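`[CH3:3][OH:6].COC[C:1](c1cccc(Cl)c1)=[O:9]>>[CH2:3]=[O:6].COC[C@H:1](c1cccc(Cl)c1)[OH:9]`

`[CH3:3][OH:6].COC[C:1](CC(C)C)=[O:9]>>[CH2:3]=[O:6].COC[C@H:1](CC(C)C)[OH:9]`

Each of the two reactions drawn here, read from left to right, is an uncatalysed transfer of two hydrogens from an alcohol to a carbonyl group.

Both reactions share one hydrogen source and one ketone frame. Methanol, with carbon C3 and oxygen O6, supplies H3 from its carbon and H6 from its oxygen. In the 3-chlorophenyl member and the isobutyl member alike, the second molecule is a ketone whose carbonyl carbon C1 is double-bonded to O9 and carries a methoxymethyl group. In each reaction, H3-C1 and H6-O9 form, while H3-C3 and O6-H6 break. C3-O6 rises to a double bond, and C1-O9 drops to a single bond. The one group that differs is the other substituent on C1, a reacting atom. The 3-chlorophenyl member has a benzene ring there, joined to C1 through a ring carbon and bearing chlorine at the meta position. The isobutyl member has a branched saturated chain, joined to C1 through its methylene carbon. Each reaction yields formaldehyde, made up of C3 and O6, and a secondary alcohol. In that alcohol, C1 bears the former H3, the hydroxyl group formed from O9 and the former H6, the methoxymethyl group and the varied group, with the configuration at C1 as drawn.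

Either member's barrier starts from the separated molecules; no lower barrier is named where the two lie within 1.0 kcal/mol; each structure is the one optimised at B3LYP-D3(BJ)/def2-SVP, whatever the level of its energy; the kind of energy and the medium stay the same throughout: electronic energy, in the gas phase. At B3LYP/def2-SVP one finds a barrier of 26.3 kcal/mol for the 3-chlorophenyl member and of 27.5 kcal/mol for the isobutyl member; the 3-chlorophenyl member's is the lower by 1.2 kcal/mol. At B3LYP-D3(BJ)/def2-SVP the barrier is 22.1 kcal/mol for the 3-chlorophenyl member and 22.3 kcal/mol for the isobutyl member; the gap, 0.2 kcal/mol, is too close to call. Going from B3LYP/def2-SVP to B3LYP-D3(BJ)/def2-SVP, the barrier of the 3-chlorophenyl member moves by -4.2 kcal/mol, that of the isobutyl member by -5.2 kcal/mol; taken as the isobutyl member's barrier less the 3-chlorophenyl member's, the gap is +1.2 kcal/mol at B3LYP/def2-SVP and +0.2 kcal/mol at B3LYP-D3(BJ)/def2-SVP, a move of 1.0 kcal/mol. Over 250 counted pairs, made of 226 reactions of this class, the same change of level moves a barrier by 5.2 kcal/mol in the median and a pair's gap by 0.6 kcal/mol, sizes without sign; eight of ten gaps move by 1.2 kcal/mol or less; 144 of the pairs have a gap that is called at B3LYP/def2-SVP: at B3LYP-D3(BJ)/def2-SVP the order is kept in 111 of these, turned round in none and too close to call in 33; this pair is among those counted. Where a further pair of the class comes in, the gap at B3LYP/def2-SVP stands for the gap at B3LYP-D3(BJ)/def2-SVP, give or take 1.2 kcal/mol in eight cases of ten; a single barrier is another matter: its median move, 5.2 kcal/mol, is at least twice the gap's, 0.6 kcal/mol; the 1.2 kcal/mol comes from the spread of the gaps' moves and says nothing of the error of either level. Here the gap moves by 1.0 kcal/mol, which is within the allowance of 1.2 kcal/mol; the 3-chlorophenyl member has the lower barrier at B3LYP/def2-SVP; at B3LYP-D3(BJ)/def2-SVP the two are too close to call.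

How often such an estimate holds was counted on some computed cases of the class; for further cases it may hold less often.

With the geometries unchanged, a better level, ωB97M-V/def2-TZVP, gives barriers of 30.8 kcal/mol for the 3-chlorophenyl member and 31.3 kcal/mol for the isobutyl member.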